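`[RhH2+:5]<-1<-2(<-[OH:4]C)(<-[P:1](C)(CCC[P:6]1(C)C)C)<-[CH:8](=[CH2:2]2)CN(C)[C@H]1CCCC[C@@H]1NC(=[O:3])c1cc(Cl)c(Cl)cc1>>[RhH+:5]<-1([C@@H:8](CN([C@H]2CCCC[C@@H]2NC(c2ccc(Cl)c(c2)Cl)=[O:3])C)[CH3:2])(<-[OH:4]C)<-[P:1](C)(CCC[P:6]1(C)C)C`

You asked what this alkene does once it sits on the metal, and the drawing itself can lead us there. Begin at the dichlorophenyl ring. It carries the amide carbonyl with O3, and the amide nitrogen sits on a cyclohexane ring. The neighbouring ring carbon bears a tertiary amine with one methyl group, and a methylene leads from that nitrogen to C8. C8 is the inner alkene carbon, and C8-C2 is the alkene itself, lying side-on against Rh5. The metal also carries H5 and a second hydride. At the start Rh5 holds bis(dimethylphosphino)propane and methanol. The step is an insertion of an alkene into one rhodium-hydrogen bond of a cationic dihydride. C2-H5 forms while Rh5-H5 and Rh5-C2 turn into an agostic contact. In the drawn end, C8 sits on Rh5 as an alkyl carbon and C2 has become a methyl group.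

A neural network potential named OrbMol v2 supplied both energies and geometries. The drawing leaves some questions open. Must the alkene turn before H5 can reach it? At the start the alkene is already lined up with the bond from Rh5 to H5. Does H5 leave the metal entirely once it reaches C2? The drawing omits it, but at the end H5 and C2 are still held by Rh5, an agostic contact. Does the amide oxygen O3 stay in reach of H4 on the methanol? The distance H4···O3 is 1.8 Å in the reactant form, 1.8 Å at the saddle and 1.7 Å in the product form.

Now follow the moving hydrogen through the step. At the saddle point Rh5-H5 is 1.61 Å; it is 1.57 Å in the reactant form and 1.83 Å in the product form. C2-H5 is 1.19 Å in the product form. No length is given for C2-H5 at the transition state, where the method is less sure. The angle Rh5-H5-C2 passes from 73° through about 90° at the transition state to 97°. What happens to the former alkene? C8-C2 passes from 1.37 Å through 1.42 Å at the transition state to 1.49 Å. Rh5-C2 runs from 2.27 Å in the reactant form to 2.24 Å at the saddle and to 2.31 Å in the product form. Rh5-C8 passes from 2.15 Å at the transition state to 2.06 Å in the product form. Do P1 and P6 stay alike on the metal? Rh5-P1 is 2.37 Å in the reactant form, 2.32 Å at the transition state and 2.23 Å in the product form. In the reactant form Rh5-P6 is 2.26 Å, at the saddle point 2.30 Å, in the product form 2.35 Å.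

What does the step cost? The whole is a cation with one charge, computed without a counterion. OrbMol v2 aims to copy ωB97M-V/def2-TZVPD; a small network taught at this level on like steps corrected the electronic energies. Electronic energies contain no zero-point energy, while a hydrogen moves in this step. Energies are gas-phase electronic energy, counted from the starting minimum. The alkene and H5 meet a 3.2 kcal/mol barrier. One starting conformer stands behind the barrier. One arrangement of the ligands was computed. Past the saddle point, the step ends 2.2 kcal/mol below its start, and that leaves 5.4 kcal/mol for the reverse step. The other steps of the cycle were left out.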